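`C1CC1[N+:7](=[CH2:4])[O-:6].N#CC[N:8]=[CH2:3]`

Two bonds have to be made, C4-C3 and O6-N8, in `C1CC1[N+:7](=[CH2:4])[O-:6].N#CC[N:8]=[CH2:3]>>N#CC[N:8]1[O:6][N:7](C2CC2)[CH2:4][CH2:3]1`, and C4-N7 and C3-N8 each drop to a single bond. The step drawn here, read from left to right, is a 1,3-dipolar cycloaddition of a nitrone to an imine. This way round is one of two ways in which these two partners could add; calculation alone does not settle which way such partners take in an experiment. The nitrone `[CH2:4]=[N+:7]([O-:6])C1CC1` has its nitrogen N7 doubly bonded to the methylene carbon C4, singly bonded to the oxygen O6 and to a cyclopropyl ring. N7 carries a formal positive charge and O6 a formal negative charge. The imine `[CH2:3]=[N:8]CC#N` has its methylene carbon C3 doubly bonded to the nitrogen N8, and N8 carries a cyanomethyl group. C3 and C4 each hold two hydrogens and no further substituent. C4-C3 joins the two methylene ends, and O6-N8 joins the oxygen of the nitrone to the nitrogen of the imine. The product `N#CC[N:8]1[CH2:3][CH2:4][N:7](C2CC2)[O:6]1` holds a new five-membered ring of N8, O6, N7, C4 and C3, and it has no formal charges: N7 now bears O6, C4 and the cyclopropyl ring, and N8 bears O6, C3 and the cyanomethyl group. Gas phase, electronic energies, barriers from the separated molecules; the geometries come from B3LYP-D3(BJ)/def2-SVP. The transition state computed for this step is the endo one. At B3LYP-D3(BJ)/def2-SVP this step's barrier is 16.0 kcal/mol, at ωB97M-V/def2-TZVP 23.2 kcal/mol: a move by +7.2 kcal/mol. Among the 65 steps of its class computed alike the median move is +3.3 kcal/mol; between +2.1 kcal/mol and +4.5 kcal/mol lie eight of ten: this step lies over the upper end of that span. Add the class's median to a barrier at B3LYP-D3(BJ)/def2-SVP: in eight of ten or more of these steps the sum lay within 1.2 kcal/mol of the barrier at ωB97M-V/def2-TZVP; on a next step of the class allow for as much. If nothing is added, this step's barrier at B3LYP-D3(BJ)/def2-SVP is 7.2 kcal/mol off the one at ωB97M-V/def2-TZVP; after the median is added the sum, 19.3 kcal/mol, stands 3.9 kcal/mol away, outside the allowance. This step is not among the 65 steps counted.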